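Let us put the two partners on the board and read what sits where. `O=c1o[cH:1][cH:7][cH:9][cH:4]1` is a six-membered ring with one oxygen in it and one carbonyl group. In that ring, C1 is bonded to the ring oxygen, C4 is bonded to the carbonyl carbon, and C7 and C9 lie between C1 and C4. `CC(=O)/[CH:6]=[CH:2]/N(C)C` is an open chain: C2 carries the dimethylamino group and C6 carries the acetyl group. The step as drawn is `O=c1o[cH:1][cH:7][cH:9][cH:4]1.CC(=O)/[CH:6]=[CH:2]/N(C)C>>CC(=O)[C@@H:6]1[C@H:4]2C(=O)O[C@H:1]([CH:7]=[CH:9]2)[C@H:2]1N(C)C`. As drawn, from left to right, this step is a Diels-Alder reaction of a 2-pyrone with an alkene. Two bonds form, C4-C6 and C1-C2. On the drawn structures, C6-C2 drops to a single bond and C9-C7 rises to a double bond.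

What should we look for? The forecaster reasoned that the dimethylamino group on C2 would push electron density onto C6. It mistakenly thought that the ring carbonyl group would make C4 the electron-poor terminus, when that group in fact makes the far terminus, C1, the electron-poor one. From that mistaken premise it expected C6 to reach toward C4, so C4-C6 should lead and C1-C2 should trail. The forecaster argued that the two partners would be activated in complementary ways, and that this should ease the barrier. The forecaster pictured a single transition state with both bonds partly developed. It concluded that this transition state would be central and that the path would run in one stage.

Now we turn to the calculation and fix our terms on the board. Our conventions: the level is B3LYP-D3(BJ)/def2-SVP in the gas phase and the energies are given in electronic energy, unless something else is named; a barrier is counted from the complex of the two partners. The bond orders are of Wiberg's kind, in the IAO basis and the charges are IAO charges.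

We put a finger on C4-C6 and C1-C2 and walk forward from the reactant end: 4% into the stretch of the path in which the bonds change, the electronic energy at B3LYP-D3(BJ)/def2-SVP in the gas phase stands at 14.7 kcal/mol above the complex of the two partners; C4-C6 is 2.59 Å long (bond order 0.06), C1-C2 is 2.62 Å long (0.06).

Where does the transition state lie? The transition state comes at 56% of the stretch of the path in which the bonds change. We read the same two labels, C4-C6 and C1-C2, at that saddle point: 56% into the stretch of the path in which the bonds change, the electronic energy at B3LYP-D3(BJ)/def2-SVP in the gas phase stands at 34.2 kcal/mol above the complex of the two partners; C4-C6 is 2.08 Å long (bond order 0.48), C1-C2 is 2.11 Å long (0.44).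

How far have the bond changes come there? The blind forecast that the transition state would be central holds: judged by how far the bond changes have come at the transition state, 49% on average (under 40% early, over 60% late), the transition state is central; the per cent of the stretch says where it lies on the way, which is another measure.

Do C4-C6 and C1-C2 change one after the other? The blind forecast that C4-C6 would change before C1-C2 along the path does not hold: along the path C4-C6 and C1-C2 change together. At the transition state, C4-C6 and C1-C2 are about equally far along. We can write the two midpoints side by side: C4-C6 is half changed at 55% of the stretch of the path in which the bonds change, and C1-C2 is half changed at 57% of that stretch.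

And how many stages does the path have? The blind forecast that the path would run in one stage holds: the path has a single stage.

How high is the climb? The calculation gives a barrier of 34.8 kcal/mol in electronic energy above the complex of the two partners at ωB97M-V/def2-TZVP//B3LYP-D3(BJ)/def2-SVP in the gas phase. Beside it stands a barrier of 34.2 kcal/mol in electronic energy above the complex of the two partners at B3LYP-D3(BJ)/def2-SVP in the gas phase. The blind forecast of 14.0 kcal/mol for the barrier in electronic energy above the complex of the two partners at B3LYP-D3(BJ)/def2-SVP in the gas phase was 20.2 kcal/mol too low.

At 56% of the stretch of the path in which the bonds change the path is not yet at its end: the energy there lies 30.8 kcal/mol above the minimum at the product end of the path. The step carries a 3.4 kcal/mol reaction energy in electronic energy between the minima at the two ends of the path at B3LYP-D3(BJ)/def2-SVP in the gas phase. This step's reaction energy is better taken from ωB97M-V/def2-TZVP, which on the same geometries gives -6.8 kcal/mol. In electronic energy the step is therefore downhill, not uphill.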